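Look at the two molecules as drawn. The first, `C1[CH:3]=[CH:7][CH:5]=[CH:6]1`, is a ring of five carbons: a methylene group joins C3 and C6, and the chain C3, C7, C5, C6 carries two double bonds. The second, `NC(=O)[CH:4]=[CH2:1]`, is an alkene whose C4 bears a primary amide group, while C1 is a plain methylene end. What has to happen to reach `NC(=O)[C@H:4]1[C@@H:6]2C[C@@H:3]([CH:7]=[CH:5]2)[CH2:1]1`? C3-C1 forms and C6-C4 forms. C3-C7 drops to a single bond, C5-C6 drops to a single bond, C1-C4 drops to a single bond, and C7-C5 rises to a double bond. The reacting atoms make a ring of six atoms at the transition state, in the endo arrangement, with the amide carbonyl group s-cis to the reacting C1-C4 double bond.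

How high would you put the climb with no computer at hand? The forecaster reasoned that the amide group pulls electron density from the alkene and so lets the five-membered ring attack with less distortion than a bare alkene would need. It thought the amide a weaker helper than an aldehyde, so the lowering was expected to stay limited. For the reaction energy, the forecaster argued that two pi bonds are traded for two sigma bonds in a bicycle, and it expected a strongly downhill result.

Now you need a convention: energies are given in electronic energy at ωB97M-V/def2-TZVP//B3LYP-D3(BJ)/def2-SVP in the gas phase, unless something else is named, and a barrier is counted from the separated molecules. For the saddle point the calculation finds a barrier of 13.3 kcal/mol in electronic energy above the separated molecules at ωB97M-V/def2-TZVP//B3LYP-D3(BJ)/def2-SVP in the gas phase. On the height of that climb, the blind forecast of 16.0 kcal/mol for the barrier in electronic energy above the separated molecules at ωB97M-V/def2-TZVP//B3LYP-D3(BJ)/def2-SVP in the gas phase came out 2.7 kcal/mol too high. The blind forecast of -31.0 kcal/mol for the reaction energy in electronic energy between the separate, relaxed molecules of the two sides at ωB97M-V/def2-TZVP//B3LYP-D3(BJ)/def2-SVP in the gas phase came out 1.1 kcal/mol too low, which counts as a hit.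

Is that the only number you can call the barrier? Change the kind of energy and see. Zero-point energy is the vibrational energy that a molecule keeps even in its lowest vibrational state. Including it gives a barrier of 15.4 kcal/mol in electronic energy with zero-point energy above the separated molecules at ωB97M-V/def2-TZVP//B3LYP-D3(BJ)/def2-SVP in the gas phase. Next comes a barrier of 14.5 kcal/mol in enthalpy above the separated molecules at ωB97M-V/def2-TZVP//B3LYP-D3(BJ)/def2-SVP in the gas phase. The step to free energy brings you to a barrier of 28.1 kcal/mol in free energy (harmonic, 1 atm) above the separated molecules at ωB97M-V/def2-TZVP//B3LYP-D3(BJ)/def2-SVP in the gas phase. Treat the low modes differently and you have a barrier of 28.3 kcal/mol in free energy (low modes after Grimme, 1 atm) above the separated molecules at ωB97M-V/def2-TZVP//B3LYP-D3(BJ)/def2-SVP in the gas phase. Change the standard state and you read a barrier of 26.2 kcal/mol in free energy (harmonic, 1 M) above the separated molecules at ωB97M-V/def2-TZVP//B3LYP-D3(BJ)/def2-SVP in the gas phase.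

What do other levels say for the same geometries? Side by side, keeping the structures of the saddle point and of the minima on both sides as B3LYP-D3(BJ)/def2-SVP gave them, the barrier in electronic energy above the separated molecules in the gas phase is 8.0 kcal/mol at B3LYP-D3(BJ)/def2-SVP, 11.8 kcal/mol at B3LYP-D3(BJ)/def2-TZVP, 10.7 kcal/mol at M06-2X/6-311+G(d,p), 8.1 kcal/mol at PBE0-D3(BJ)/def2-TZVP and 13.3 kcal/mol at ωB97M-V/def2-TZVP. And a surrounding medium? For the one solvent, going from the gas phase to the SMD (solvation model based on density) continuum model of toluene at B3LYP-D3(BJ)/def2-SVP, in electronic energy, raises the barrier, counted from the separated molecules, by 1.6 kcal/mol. For the other, going from the gas phase to the SMD (solvation model based on density) continuum model of acetonitrile at B3LYP-D3(BJ)/def2-SVP, in electronic energy, raises the barrier, counted from the separated molecules, by 1.9 kcal/mol.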